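Put yourself in the forecaster's seat, with nothing before you but two drawings. The forecaster thought at once of an acyl group moving from carbon to oxygen. What do the drawings themselves say? The reactant is `C=[C:9]([C:6](O)=[O:1])[C:8](C)=O`. C9 carries a terminal methylene group, the acid carbon C6 and the acetyl carbon C8. O1 is the doubly bonded oxygen on C6. The product is `C=[C:9]=[C:6](O)[O:1][C:8](C)=O`. There C8 sits on O1, and C9 has become the middle carbon of a chain of two cumulated double bonds that runs from the methylene carbon to C6. So C8-O1 forms and C8-C9 breaks. C6-C9 rises to a double bond, and C6-O1 drops to a single bond. The reacting atoms C9, C6, O1 and C8 close a ring of four atoms at the transition state.

How did the reasoning go from there? The forecaster reasoned that a ring of four atoms offers poor orbital overlap, so the barrier should be high. It reasoned further that the acetyl carbon could take up electron density from O1 while its bond to C9 loosens, and that this should keep the barrier from becoming extreme. The forecaster judged the cumulated diene to be a costly unit to build. It also thought that giving up the conjugated acid for an enol-type anhydride would cost energy. From this the forecaster concluded that the transition state would look like the product rather than the reactant. For the geometry it expected the old carbon-carbon bond to be clearly stretched beyond a normal single bond. The new carbon-oxygen bond was expected to be the shorter of the two, though still longer than a normal single bond of its kind.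

Now follow the calculation through the same questions, geometry first. Where does the breaking bond start? The optimised reactant has C8-C9 at 1.52 Å at the reactant end of the path. At the saddle point you find C8-C9 at 2.12 Å at the transition state. The forecast of 2.05 Å for C8-C9 is 0.07 Å shorter than the calculated value and counts as a hit. And the bond that closes the ring? The same structure shows C8-O1 at 1.66 Å, and its goal is C8-O1 at 1.39 Å at the product end of the path. On this distance, the blind forecast of 1.82 Å for C8-O1 at the transition state is 0.16 Å longer than the calculated value.

Is this structure a genuine saddle point for the migration? The vibrational analysis yields a single imaginary frequency of 540i cm-1. Within that mode, C8-C9 makes up 55% of the stretching of the two forming and breaking bonds in the imaginary mode, and C8-O1 makes up 45% of the stretching of the two forming and breaking bonds in the imaginary mode. As for the course of the change, along the path the bonds change in one stage.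

How far have the bonds come at the top? You need a convention before you can answer: charges are IAO charges and bond orders are Wiberg bond orders in the IAO basis, at B3LYP-D3(BJ)/def2-SVP. The computed structure carries a bond order of 0.56 for C8-O1 at the transition state and a bond order of 0.33 for C8-C9. The two bonds that only change their order stand at a bond order of 1.34 for C6-C9 and a bond order of 1.26 for C6-O1. Expressed as progress, C8-O1 has covered 57% of the way to its product bond order, and C8-C9 has covered 68% of the way to its product bond order. On average the two forming and breaking bonds stand at 62% of their change in bond order. Regarding the place of the saddle point along the path, the blind forecast that the transition state would be late holds: this is a late transition state.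

What happens to the charges on the three atoms at the heart of the shift? The migrating carbon goes from C8 with a charge of 0.38 e at the reactant end of the path to C8 with a charge of 0.48 e at the transition state. The carbon it leaves goes from C9 with a charge of -0.11 e at the reactant end of the path to C9 with a charge of -0.24 e at the transition state. The oxygen that receives it goes from O1 with a charge of -0.46 e at the reactant end of the path to O1 with a charge of -0.40 e at the transition state.

That leaves the energies, and again a convention comes before them: barriers are counted from the minimum at the reactant end of the path; unless something else is named they are given in electronic energy, in the gas phase, at M06-2X/def2-TZVP//B3LYP-D3(BJ)/def2-SVP. What separates the two minima? The computed profile has a reaction energy of 38.4 kcal/mol in electronic energy between the minima at the two ends of the path at M06-2X/def2-TZVP//B3LYP-D3(BJ)/def2-SVP in the gas phase. And how high is the top? For the acyl shift the calculation finds a barrier of 66.4 kcal/mol in electronic energy above the minimum at the reactant end of the path at M06-2X/def2-TZVP//B3LYP-D3(BJ)/def2-SVP in the gas phase. Here the blind forecast of 46.0 kcal/mol for the barrier in electronic energy above the minimum at the reactant end of the path at M06-2X/def2-TZVP//B3LYP-D3(BJ)/def2-SVP in the gas phase lies 20.4 kcal/mol under the calculated value.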